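Which bonds have to be made and which broken in `C[C:7]#[C:5]C.FC(F)[S:4][OH:9]>>C/[CH:7]=[C:5](\C)[S@:4](C(F)F)=[O:9]`?

The step drawn here, read from left to right, is a syn addition of a sulfenic acid to an alkyne over five centres, giving the vinyl sulfoxide. C7-H9 and C5-S4 are the new bonds on the product side, and O9-H9 is the bond that is gone, as H9 passes from O9 to C7. Two molecules stand on the left. The first is a four-carbon alkyne, with C5 and C7 joined by the triple bond and a methyl group on each. The second is the sulfenic acid: S4 carries a difluoromethyl group and the hydroxyl oxygen O9, which holds H9. One molecule stands on the right, the vinyl sulfoxide. C7-C5 is drawn there as a double bond. C5 carries a methyl group and S4, and C7 carries a methyl group and the former H9. S4 bears C5, the difluoromethyl group and O9, now drawn doubly bonded to it, and S4 is drawn as a stereocentre. The two methyl groups stand on one side of the double bond, and H9 and S4 share the other.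

Electronic energies in the gas phase are used throughout; the two levels differ in how the energy is computed, not in the structures: the geometries are those of B3LYP-D3(BJ)/def2-SVP; each reaction energy is taken between the separate, relaxed molecules of the two sides. At B3LYP/def2-SVP this step's reaction energy is -13.4 kcal/mol; at B3LYP-D3(BJ)/def2-SVP it is -20.5 kcal/mol; the shift is -7.1 kcal/mol. For this class (339 counted steps), the shift has its median at -6.9 kcal/mol; -9.5 kcal/mol to -5.3 kcal/mol holds eight of ten; among those counted, this step lies inside that span. Given a further step of the class, the estimate of the reaction energy at B3LYP-D3(BJ)/def2-SVP is the value at B3LYP/def2-SVP less 6.9 kcal/mol, with a margin of 2.6 kcal/mol, that span's farthest reach from its median; such a margin covers the move from one level to the other and says nothing of the error left at the second. On this step: -13.4 kcal/mol less 6.9 kcal/mol gives -20.3 kcal/mol, where B3LYP-D3(BJ)/def2-SVP gives -20.5 kcal/mol; the two values lie 0.2 kcal/mol apart, inside the margin; the rule aside, 7.1 kcal/mol separates the value at B3LYP/def2-SVP from the value at B3LYP-D3(BJ)/def2-SVP.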